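Question: which bonds are made and broken in `C[C:2](=[O:9])[SiH2:3]C1CCCC1>>C[C:2][O:9][SiH2:3]C1CCCC1`, and what stands on each side of the arrow?

Answer: Si3-O9 forms and Si3-C2 breaks. The step drawn here, read from left to right, is a 1,2-shift of silicon from carbon to oxygen in an acylsilane. On the left stands the acylsilane: C2 is a carbonyl carbon, double-bonded to O9 and singly bonded to a methyl group and to Si3. Si3 bears two hydrogens and a cyclopentyl group. That group is a saturated ring of five carbon atoms, attached through one of them. On the right, O9 bridges C2 and Si3, and C2-O9 drops to a single bond. C2 now has two bonds, one to the methyl group and one to O9, and as drawn it is an uncharged carbene carbon with no hydrogen on it. Neither side carries a formal charge.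

The geometries come from B3LYP-D3(BJ)/def2-SVP and stay the same at both levels; electronic energies in the gas phase are used throughout; a reaction energy is the difference between the reactant and the product, each at its lowest located minimum. This step's reaction energy is 33.4 kcal/mol at B3LYP-D3(BJ)/def2-SVP and 27.2 kcal/mol at ωB97M-V/def2-TZVP; the shift is -6.2 kcal/mol. Within the class, over 105 counted steps, shifts run from -6.9 kcal/mol to -6.3 kcal/mol in eight cases of ten, with a median of -6.6 kcal/mol; this step is among those counted and lies over that span. For a further step of this class, its reaction energy at B3LYP-D3(BJ)/def2-SVP less 6.6 kcal/mol stands for the one at ωB97M-V/def2-TZVP, with a margin of 0.3 kcal/mol, as far as that span reaches from the median; such a margin covers the move from one level to the other and says nothing of the error left at the second. Applied to this step, the rule turns 33.4 kcal/mol into 26.8 kcal/mol (less 6.6 kcal/mol); the calculation at ωB97M-V/def2-TZVP has 27.2 kcal/mol, 0.4 kcal/mol away, outside the margin.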